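`O=[S@@:2]1[CH2:1][CH:6]=[CH:3][CH2:5][O:9]1>>O=[S:2]=[O:9].[CH2:1]=[CH:6][CH:3]=[CH2:5]`

`O=[S@@:2]1[CH2:1][C:6](c2ccco2)=[CH:3][CH2:5][O:9]1>>O=[S:2]=[O:9].c1coc([C:6](=[CH2:1])[CH:3]=[CH2:5])c1`

One class holds both reactions shown: taken from left to right as drawn, either one is a retro-hetero-Diels-Alder loss of sulfur dioxide from a sultine to a diene.

The one change between the two drawings is on C6: the hydrogen member carries a hydrogen there, the 2-furyl member a 2-furyl group, joined through the furan carbon beside the furan oxygen. On the left-hand side of each reaction stands one molecule, a six-membered ring that runs S2, C1, C6, C3, C5, O9 and back to S2, with a second oxygen double-bonded to S2 and the ring's double bond between C6 and C3. On the right-hand side stand two molecules: sulfur dioxide in both reactions, and an open chain C1, C6, C3, C5, which is butadiene for the hydrogen member and butadiene with the group on an inner carbon for the 2-furyl member. In both reactions C1-S2 breaks and C5-O9 breaks, and the ring is gone on the right-hand side. O9-S2 rises to a double bond. C1-C6 rises to a double bond, C3-C5 rises to a double bond, and C6-C3 drops to a single bond. On both sides the 2-furyl group sits on C6 itself, an atom whose bonds change: in the ring it is the alkene carbon bonded to C1, and in the diene an inner carbon, double-bonded to C1 and single-bonded to C3.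

Structures are not part of the comparison: reactants and products are the gas-phase ones in both media; right-hand side less left-hand side, taken between the separate, relaxed molecules of the two sides: that is either member's reaction energy; what is compared throughout is the electronic reaction energy at B3LYP-D3(BJ)/def2-SVP; reaction energies are ranked with their signs, the more negative being the lower, and not ranked at 1.0 kcal/mol or less apart.

The reaction energies in the gas phase are 14.4 kcal/mol (the hydrogen member) and 18.5 kcal/mol (the 2-furyl member); the hydrogen member's reaction energy is the lower of the two, by 4.1 kcal/mol.

The hydrogen member has a reaction energy of 15.5 kcal/mol in a conductor-like polarizable continuum model of acetonitrile, the 2-furyl member one of 19.6 kcal/mol: the hydrogen member is lower in reaction energy by 4.1 kcal/mol.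

On paper, the 2-furyl member's reaction forwards and the hydrogen member's backwards add up to an exchange, whose energy is the 2-furyl member's reaction energy less the hydrogen member's.

The shifts from the gas phase to the conductor-like model of acetonitrile are +1.1 kcal/mol (the hydrogen member) and +1.1 kcal/mol (the 2-furyl member); the difference is +4.1 kcal/mol both times: unchanged to the tenth.

From 221 reactions of this class 240 pairs were formed and counted: signs aside, the median is 0.6 kcal/mol for a reaction energy's shift and 0.3 kcal/mol for a difference's change, and 0.7 kcal/mol bounds the change in eight pairs out of ten; ranking is possible in the gas phase for 132 pairs: in the conductor-like model of acetonitrile the ranking comes out the same in 120, opposite in none, too close to call in 12; this pair is part of that count.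

Looking ahead to the next pair of this class, the difference in the gas phase is kept as the estimate in the conductor-like model of acetonitrile, with 0.7 kcal/mol either way covering eight cases out of ten; in 120 of the 132 ranked pairs the lower member stays the same; the 0.3 kcal/mol of a difference compares with 0.6 kcal/mol for a reaction energy on its own: at least double; the 0.7 kcal/mol reflects how the differences scatter, not how accurate the continuum model is.

The rule holds exactly here: the difference is the same to the tenth at both settings; the ranking is the same both times: the hydrogen member lies lower in the gas phase and in the conductor-like model of acetonitrile.

How often such an estimate holds was counted on some computed cases of the class; for further cases it may hold less often.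

Oxidised sulfur needs a larger basis than def2-SVP. B3LYP-D3(BJ)/def2-SVP puts the gas-phase reaction energies too high: on the same geometries ωB97M-V/def2-TZVP gives +8.8 kcal/mol for the hydrogen member and +12.0 kcal/mol for the 2-furyl member.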